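How high is the barrier for this sulfilimine, and how far does that number depend on the calculation behind it?

Let us start from the drawing: `C[S@@:2](=[N:7]C(=O)C#N)[C:3](C)(C)[CH3:1]>>C[S:2][NH:7]C(=O)C#N.C[C:3](C)=[CH2:1]`. Sulfur S2 carries three groups: a methyl group, the tert-butyl group through its quaternary carbon C3, and N7 through a double bond. N7 bears an acyl group, a carbonyl whose carbon also carries a cyano group. C3 has two methyl groups besides C1, and C1 is a third methyl carbon, with H1 as one of its hydrogens. The reactant is drawn with a defined configuration at S2.

The step drawn here, read from left to right, is a syn elimination of a sulfilimine over five centres, the nitrogen taking the beta hydrogen, giving an alkene and a sulfenamide.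

On the named atoms, two bonds break, C1-H1 and C3-S2, and one forms, N7-H1. The sulfur-nitrogen bond is drawn single in the sulfenamide, where N7 now bears the former H1, and S2, with the methyl group and N7 as its two substituents, has lost its stereocentre. C1-C3 rises to a double bond in the alkene.

Electronic energies in the gas phase, barriers from the reactant at its lowest located minimum; both levels on geometries from B3LYP-D3(BJ)/def2-SVP. From M06-2X/def2-TZVP to ωB97M-V/def2-TZVP this step's barrier goes from 32.2 kcal/mol to 33.2 kcal/mol: by +1.0 kcal/mol. The moves of 95 steps computed alike in its class have the median +1.2 kcal/mol; eight of ten are found in the span from +0.8 kcal/mol to +1.6 kcal/mol: this step lies inside that span. The class's median added to the barrier at M06-2X/def2-TZVP estimates the barrier at ωB97M-V/def2-TZVP for a next step computed alike, 0.4 kcal/mol being the allowance: in the class itself that held for eight of ten or more of the steps. This step's own barriers, 32.2 kcal/mol at M06-2X/def2-TZVP and 33.2 kcal/mol at ωB97M-V/def2-TZVP, differ by 1.0 kcal/mol; the class's median added gives a sum of 33.4 kcal/mol, 0.2 kcal/mol away: within the allowance. This step belongs to the 95 steps counted.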